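Start with the starting material and look at what hangs on which atom: `CO[C:4]1=[N:7][C@H:1](c2ccccc2)[CH2:9]1`. C4 carries a methoxy group, attached through its oxygen, and no hydrogen. C1 carries a phenyl group and one hydrogen, and it is the one stereocentre of the molecule, drawn with a defined configuration. C9 is a plain methylene with two hydrogens and no other group. N7 carries no substituent: it is bonded to C4 and C1 and to nothing else. Those four atoms make up a four-membered ring, with one double bond in it, between C4 and N7. C4 and C1 are the two substituted carbons and stand across the ring from each other, so N7 and C9 are each neighbours of both the methoxy-bearing carbon and the phenyl-bearing carbon.

On the right stands the open-chain isomer, `CO[C:4](/[N:7]=[CH:1]/c1ccccc1)=[CH2:9]`. Reading along the chain, there is the methylene C9 at one end, then C4 with its methoxy group, then N7, then C1 with its hydrogen and its phenyl group. C1 is a stereocentre no longer, and the new carbon-nitrogen double bond is drawn with a defined geometry.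

The step drawn here, read from left to right, is a four-electron ring opening of a 1-azetine.

Now go through the bonds by their labels. C9-C1 breaks. C9-C4 rises to a double bond. N7-C1 rises to a double bond. C4-N7 drops to a single bond. Both sides contain the same atoms, and the four ring atoms stay linked in the same sequence, C9, C4, N7, C1, so the ring simply opens at one place to give a chain. The methoxy group stays on C4, the phenyl group and the hydrogen stay on C1, and C9 keeps both its hydrogens. The path from ring to chain therefore carries one broken bond and three changes of bond order.

How far a bond has come means the share that it has made of its change in Wiberg bond order between the path's two ends; energies are electronic, at B3LYP-D3(BJ)/def2-SVP, in the gas phase, counted from the minimum at the reactant end of the path. 28.4 kcal/mol is the barrier, -2.1 kcal/mol the reaction energy. The saddle point in numbers: C9-C1 2.16 Å (bond order 0.53). At the saddle point the breaking bond has come 48% of its way; its class, 284 steps computed alike, has a median of 46%, with eight of ten from 44% to 50%: this step lies inside that span. Halved at the median of their reaction energies, -6.2 kcal/mol, these steps show a median of 45% at the saddle points of the more downhill half and of 47% in the other half: in this class the bonds have come less far at the saddle points of the more downhill steps; this step is of the less downhill half. Beside two other classes computed alike, from the most downhill on, each with its median reaction energy and the median of how far the bonds have come at its saddle points: a 1,3-dipolar cycloaddition of a diazo compound to an alkyne, 233 steps: -44.0 kcal/mol, 27%; a ring closure of an alpha-diazoimine to a 1,2,3-triazole, 54 steps: -22.4 kcal/mol, 20%; this step's class, 284 steps: -6.2 kcal/mol, 46%. Eight of ten or more of the steps of this step's class keep within 4 points of its median; allow for as much on a next step of the class; less far the more downhill that next step is. On the same geometries the more reliable ωB97M-V/def2-TZVP gives this step a barrier of 33.5 kcal/mol and a reaction energy of +4.4 kcal/mol. In electronic energy the path therefore ends above its start, not below. A path's ends need not be the lowest conformers: between the lowest located minima of the two sides, ωB97M-V/def2-TZVP gives an electronic reaction energy of +1.0 kcal/mol. At ωB97M-V/def2-TZVP the median reaction energy for this step's class would be about -1 kcal/mol in place of -6.2 kcal/mol.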